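`CO[C:5]([CH:8]=[CH2:3])=[CH2:7].O=C[C:2](F)=[CH2:4]`

What happens to the barrier of this ring closure when the group on C5 of the diene changes from ethyl to methoxy?

Let us start with the drawing. The methoxy member is `CO[C:5]([CH:8]=[CH2:3])=[CH2:7].O=C[C:2](F)=[CH2:4]>>CO[C:5]1=[CH:8][CH2:3][C@@:2](F)(C=O)[CH2:4][CH2:7]1`, and the ethyl member uses the diene `[CH2:3]=[CH:8][C:5](=[CH2:7])CC`, with an ethyl group in that place. The dienophile `[CH2:4]=[C:2](F)C=O` is common to both: C2 carries fluorine and the formyl group, and C4 is its methylene end. C3 and C7 are the methylene ends of the diene. C3-C2 and C7-C4 form, so a six-membered ring closes. In the same step C8-C5 rises to a double bond; C3-C8 drops to a single bond, as do C5-C7 and C2-C4. The varied group stands on C5, which forms no new bond and sits next to the reacting atom C7.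

From these structures a forecaster reasoned that the aldehyde would make the dienophile strongly electron-accepting. It reasoned that the barrier would depend on how well the diene could donate into that dienophile. The forecaster judged ethyl a weak donor and methoxy a strong one through its oxygen lone pair. It expected the methoxy diene to donate far better, and it expected the methoxy member to have the lower barrier. It guessed a definite size for the gap between the two barriers.

Unless the sentence names something else, read every energy as electronic energy at ωB97M-V/def2-TZVP on geometries from B3LYP-D3(BJ)/def2-SVP in the gas phase and every barrier as measured from the separated molecules. The members are compared by their exo transition states, and the endo ones are left out. On the order of the two members, the blind forecast that the methoxy member would have the lower barrier does not hold: the barrier in electronic energy above the separated molecules at ωB97M-V/def2-TZVP//B3LYP-D3(BJ)/def2-SVP in the gas phase for the methoxy member, 18.8 kcal/mol, is higher than that for the ethyl member, 17.2 kcal/mol. For the size of the gap, the blind forecast of 3.0 kcal/mol for the gap by which the methoxy member would lie below the other, both barriers taken in electronic energy above the separated molecules at ωB97M-V/def2-TZVP//B3LYP-D3(BJ)/def2-SVP in the gas phase, came out 4.6 kcal/mol too large. In the calculation, the barrier in electronic energy above the separated molecules at ωB97M-V/def2-TZVP//B3LYP-D3(BJ)/def2-SVP in the gas phase of the methoxy member lies 1.6 kcal/mol above that of the ethyl member.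

Now let us look inside the transition states, and bond orders are Wiberg bond orders in the IAO basis and charges are IAO charges, at B3LYP-D3(BJ)/def2-SVP. C7 stands right beside C5. The bond to ask about now is C7-C4. The two members are about the same in the C7-C4 distance, the charge on C3 and the charge on C4, all at the transition state. The other forming bond, C3-C2, lies at the opposite end of the diene. At this bond, C3-C2 at the transition state of the methoxy member, 2.70 Å, is longer than that bond at the transition state of the ethyl member, 2.59 Å. Within each member, at the transition state of the ethyl member, C7-C4 is further along than C3-C2, and at the transition state of the methoxy member, C3-C2 is less advanced than C7-C4. The transition state is early in both members.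

Next come the charges on two reacting atoms. The charge on C7 at the transition state of the methoxy member, -0.28 e, is more negative than that at the transition state of the ethyl member, -0.25 e, and the charge on C2 at the transition state of the ethyl member, 0.23 e, is more positive than that at the transition state of the methoxy member, 0.20 e.

Where does the step end? The methoxy member ends in `COC1=CC[C@@](F)(C=O)CC1` and the ethyl member in `CCC1=CC[C@@](F)(C=O)CC1`. The reaction energy in electronic energy between the separate, relaxed molecules of the two sides at ωB97M-V/def2-TZVP//B3LYP-D3(BJ)/def2-SVP in the gas phase for the ethyl member, -50.3 kcal/mol, and that for the methoxy member, -49.9 kcal/mol, are about the same. A further pair of barriers belongs beside these, and the barrier in electronic energy above the separated molecules at B3LYP-D3(BJ)/def2-SVP in the gas phase for the ethyl member, 9.5 kcal/mol, and that for the methoxy member, 10.0 kcal/mol, are about the same.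

Which forming distance goes with the barrier in this pair?

In this pair the lower barrier in electronic energy above the separated molecules at ωB97M-V/def2-TZVP//B3LYP-D3(BJ)/def2-SVP in the gas phase goes with the shorter C3-C2 distance at the transition state.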